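`COc1ccc(/[C:9]([CH3:8])=[CH:1]/[C:7](C)=[O:2])cc1>>COc1ccc([C:9](=[CH2:8])/[CH:1]=[C:7](/C)[OH:2])cc1`

`CO/[C:9]([CH3:8])=[CH:1]/[C:7](C)=[O:2]>>CO[C:9](=[CH2:8])/[CH:1]=[C:7](/C)[OH:2]`

One class holds both reactions shown: taken from left to right as drawn, either one is a [1,5] sigmatropic shift of hydrogen from a methyl group, cis to the carbonyl group, to the oxygen of an enone or enal, giving a dienol.

Both the 4-methoxyphenyl member and the methoxy member are built on the same chain of five atoms, O2, C7, C1, C9 and C8, and the same hydrogen, H8, changes its partner in each. On the left-hand side of each reaction stands the enone: O2 is the carbonyl oxygen on C7, and C9 carries the methyl group whose carbon is C8 and which holds H8. On the right-hand side stands the dienol, with a hydroxyl group on C7 and a methylene end at C8. The right-hand side has the H8-O2 bond, which the left-hand side lacks, and H8-C8 is lost. C8-C9 rises to a double bond, and C1-C7 rises to a double bond. C9-C1 drops to a single bond, and C7-O2 drops to a single bond. The one group that is changed is bonded to C9 on both sides: a 4-methoxyphenyl ring, joined through a ring carbon, in the 4-methoxyphenyl member, and a methoxy group, joined through its oxygen, in the methoxy member. In each member it sits directly on an atom whose bonds change.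

A difference of 1.0 kcal/mol or less is too close to call; above that, the lower reaction energy is the more negative or less positive one; one definition serves both members: right-hand side less left-hand side, taken between the reactant and the product, each at its lowest located minimum; gas phase and electronic energy are common to the four reaction energies; reactants and products keep the structures optimised at B3LYP-D3(BJ)/def2-SVP, at whichever level their energy is computed.

The 4-methoxyphenyl member has a reaction energy of 11.7 kcal/mol at B3LYP/def2-SVP, the methoxy member one of 9.5 kcal/mol: the methoxy member is lower in reaction energy by 2.2 kcal/mol.

At B3LYP-D3(BJ)/def2-SVP the 4-methoxyphenyl member shows a reaction energy of 10.3 kcal/mol, the methoxy member one of 9.4 kcal/mol; the two differ by 0.9 kcal/mol: too close to call.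

Run the methoxy member's reaction forwards and the 4-methoxyphenyl member's backwards, on paper: the energy of that exchange is the methoxy member's reaction energy less the 4-methoxyphenyl member's.

The 4-methoxyphenyl member's reaction energy shifts by -1.4 kcal/mol between B3LYP/def2-SVP and B3LYP-D3(BJ)/def2-SVP; the methoxy member's shifts by -0.1 kcal/mol; the difference between the two changes by 1.3 kcal/mol, from -2.2 kcal/mol to -0.9 kcal/mol.

The count for this class covers 75 pairs built from 67 reactions: a reaction energy shifts by 0.4 kcal/mol in the median, a difference by 0.4 kcal/mol (sizes only); eight in ten differences change by 1.0 kcal/mol at most; for the 49 pairs that can be ranked at B3LYP/def2-SVP, the ranking at B3LYP-D3(BJ)/def2-SVP is the same in 34, reversed in none and too close to call in 15; this pair is part of that count.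

For a pair of the class that was not counted, take the difference at B3LYP-D3(BJ)/def2-SVP to be its value at B3LYP/def2-SVP: within 1.0 kcal/mol of that value eight times out of ten; of the 49 ranked pairs the ranking survives in 34; here the difference is no steadier than a single reaction energy, whose median shift is 0.4 kcal/mol against 0.4 kcal/mol; the accuracy of either level is not what these counts test.

For this pair the rule is off by 1.3 kcal/mol, a miss outside the 1.0 kcal/mol that covers eight pairs in ten; the methoxy member lies lower at B3LYP/def2-SVP, while at B3LYP-D3(BJ)/def2-SVP no lower member can be named.

How often such an estimate holds was counted on some computed cases of the class; for further cases it may hold less often.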